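The groups at the reacting atoms can be read straight from the drawing: `C[Si](C)(C)CCC[S@H+:3][SiH2-:5]>>C[Si](C)(C)CCC[S:3][SiH3:5]`. The step drawn here, read from left to right, is a shift of a hydrogen from sulfur to silicon in the Lewis adduct of a silylene with a single thiol molecule, the second half of the insertion into the S-H bond, computed in the gas phase. The reactant has a sulfur atom, S3, that carries three substituents: H3, the silicon atom Si5, and a chain of three methylene groups whose far end bears a trimethylsilyl group. S3 has a formal positive charge, and its configuration is specified in the drawing. Si5 has a formal negative charge and, beyond S3, bears two hydrogens. The two formal charges sit on adjacent atoms, and the molecule as a whole is neutral. H3 stands on the positively charged atom. As drawn, the S3-H3 bond breaks and the Si5-H3 bond forms, and H3 moves between two atoms that are directly bonded to each other. In the product, the new Si5-H3 bond gives Si5 three hydrogens, and S3 now bears two substituents, Si5 and the chain, with neither reacting atom charged. In this class one molecule passes through the saddle point; its barriers here are measured from the reactant at its lowest located minimum, at B3LYP-D3(BJ)/def2-SVP, on that level's own geometries and harmonic frequencies, the gas ideal at 1 atm, 298.15 K. A free energy of activation holds more than the electronic barrier: the changes in zero-point energy and thermal enthalpy, and the entropy change times minus the temperature. -2.0 kcal/mol: that is the correction of this step, whose barrier is 16.2 kcal/mol in electronic energy and 14.2 kcal/mol in free energy. A median correction of -2.2 kcal/mol comes from 141 counted steps of the class; the range -2.8 kcal/mol to -1.7 kcal/mol covers four of five; the step told here lies inside that range. To estimate a further step of this class, take 2.2 kcal/mol off its electronic barrier and expect to be within 0.6 kcal/mol, as for at least four in five counted steps. Checked on this step itself: 14.0 kcal/mol from the rule, 14.2 kcal/mol from the calculation, a distance of 0.2 kcal/mol, inside the margin.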